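A: `[NH2+]=[C-:11][O:8]/[CH:1]=[CH:2]/O` is the starting structure of the first reaction, and `C[C:7](=O)[N:13](O)[N:5](C)[NH2:6]` is the starting structure of the second reaction. The first reaction ends in `N[CH:11]=[O:8]` and `O[C:2]#[CH:1]`. The second reaction ends in `C/[N:5]=[N:13]\O` and `C[C:7](=O)[NH2:6]`.

B: Stay with the first reaction. Walk me along its chain of heavy atoms, starting at the nitrogen on C11.

A: That nitrogen bears a formal positive charge and is double-bonded to C11, which bears a formal negative charge. C11 is bonded to O8, and O8 to C1. C1 is double-bonded to C2, and C2 carries a hydroxyl group and H2. The other hydrogens sit on the nitrogen, on C1 and on the hydroxyl oxygen.

B: H2 is the atom to watch on C2.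

A: C11-H2 forms and H2-C2 breaks, so H2 ends up on C11. O8-C1 breaks as well, and that bond is the one link between the end holding C11 and the end holding C2. C11-O8 rises to a double bond, C2-C1 rises to a triple bond, and the bond between C11 and the nitrogen drops to a single bond.

B: Name what C11 has become.

A: C11 now bears the amino group, the former H2 and a double bond to O8. That is formamide, and the formal charges are gone. C2 and C1 make up the ynol: a carbon-carbon triple bond with the hydroxyl group on C2 and a hydrogen on C1.

B: Give me the atoms around H2 at the transition state.

A: The reacting atoms make a ring of five atoms there: C11, O8, C1, C2 and H2.

B: Now N13 in the second reaction. What does it carry?

A: N13 carries a hydroxyl group, the acetyl carbon C7 and N5. C7 bears a methyl group and a carbonyl oxygen. N5 bears a methyl group and the amino nitrogen N6. The hydrogens sit on the two methyl groups, on the hydroxyl oxygen and on N6.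

B: N6 and C7 are separated by two atoms, N5 and N13, in the chain, with no bond between them at the start.

A: C7-N6 forms. N13-C7 breaks and N5-N6 breaks. N13-N5 rises to a double bond. C7 keeps its methyl group and its carbonyl oxygen and now holds N6, which gives acetamide. N5 and N13 stay behind as a nitrogen-nitrogen double bond with the methyl group on N5 and the hydroxyl group on N13. The reacting atoms make a ring of four atoms at the transition state: C7, N13, N5 and N6.

B: Where do the two drawings meet?

A: In each reaction one bond forms and two break. In each, a multiple bond appears between atoms that the breaking bonds leave behind. Each reaction also delivers a simple amide: formamide in the first, acetamide in the second.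

B: The carbonyl group on C7 is there from the start.

A: Yes, the second reaction keeps a carbonyl group that it already has, and the first reaction builds a new one. The second reaction carries two methyl groups, and the first carries none. The ring of the first reaction holds carbon, oxygen and hydrogen, and the ring of the second holds carbon and nitrogen. Read side by side, one or more of the bonds that form or break in the first reaction end at a hydrogen atom, in the second reaction none does; both start from one molecule and end as more than one; the two are paired because their electronic barriers lie within 5.0 kcal/mol, their heavy atoms within three, they share no molecule and are not of one class.

B: The hydroxyl group on C2 stays on C2 throughout. The hydroxyl group on N13 stays on N13 throughout.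

A: The level is ωB97M-V/def2-TZVP on geometries from B3LYP-D3(BJ)/def2-SVP in the gas phase throughout; each barrier is counted from the minimum at the reactant end of the path. Zero-point and thermal terms come from a frequency calculation at B3LYP-D3(BJ)/def2-SVP, at 298.15 K. The first reaction's barrier in kcal/mol: electronic energy 46.6; with zero-point energy 42.5; enthalpy 42.5; free energy (harmonic, 1 atm) 42.7; free energy (low modes after Grimme, 1 M) 42.6. The barrier of the second reaction, kind by kind, in kcal/mol: 50.6 (electronic energy), 48.4 (with zero-point energy), 47.9 (enthalpy), 49.2 (free energy, harmonic, 1 atm), 49.1 (free energy, low modes after Grimme, 1 M). Moving the standard state from 1 atm to 1 M leaves both free-energy barriers as they are: in each reaction one species goes in and one saddle point comes out. Apart from the standard state, the last step moves the first reaction's barrier by about -0.2 and the second's by about -0.1 kcal/mol: the low modes' treatment after Grimme. In electronic energy the second reaction's barrier is the higher by 4.0 kcal/mol, in free energy (low modes after Grimme, 1 M) by 6.5 kcal/mol: the gap has grown by 2.5 kcal/mol. Zero-point energy gives -1.9, the step to enthalpy +0.5, the step to free energy -1.1 and the last step 0.0 kcal/mol to the first reaction's barrier less the second's; a plus raises the first reaction's barrier against the second's. No other step moves the gap as far as zero-point energy does; among pairs of this kind (a hydrogen at the changing bonds in one reaction alone; both from one molecule to more than one) chosen as this one is, computed alike, in which one step leads at all, it is that step in 81 of every 100. Zero-point energy shifts the first reaction's barrier by -4.1 and the second reaction's by -2.2 kcal/mol; the lower of the two steps is the first reaction's.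

B: H2-C2 sits at the hydroxyl-bearing end of the carbon-carbon double bond in the starting structure.

A: As drawn, the first reaction starts with five bonds to hydrogen, the second with nine. Above 2,500 cm-1 the first reaction has five modes in the reactant and four at the saddle point, the second nine and nine; in both the first count equals the number of bonds to hydrogen atoms; in the first reaction one bond to hydrogen breaks, H2-C2, and one such mode is missing at the saddle point; in the second reaction none breaks and none is missing. The modes above 2,500 cm-1 move the first reaction's barrier by -4.4 and the second's by -0.2 kcal/mol: the first reaction's part is the lower; all other modes together move the first's by +0.3 and the second's by -2.0 kcal/mol. As in 82 of 100 pairs of this kind, the reaction with a hydrogen among the atoms whose bonds form or break has the lower zero-point step; this share is counted over all pairs of the kind, and asks only which zero-point step is the lower. Stretches of bonds to hydrogen make up the modes above 2,500 cm-1; the first reaction's saddle point has one such stretch fewer than the reactant, that of the bond to hydrogen that breaks, and that stretch's zero-point energy comes off the barrier; of the gap of 4.2 kcal/mol that the modes above 2,500 cm-1 put between the two zero-point steps, all other modes together close 2.3 kcal/mol again.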